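A: Look at `C[C:9](=O)[C:7]1(C2OCCO2)[CH:8]=[CH:1][CH:4]=[CH:5]1`. C7 is a carbon of a five-membered ring, and it carries two groups: the acetyl group, joined through C9, and a 1,3-dioxolan-2-yl group. Its neighbour C8 bears one hydrogen and is doubly bonded to C1. The other member, `C[C:9](=O)[C:7]1(c2cccnc2)[CH:8]=[CH:1][CH:4]=[CH:5]1`, has a 3-pyridyl group on C7 and is otherwise the same.

B: What does the step do to those atoms?

A: The reaction as drawn is `C[C:9](=O)[C:7]1(C2OCCO2)[CH:8]=[CH:1][CH:4]=[CH:5]1>>C[C:9](=O)[C@H:8]1[C:7](C2OCCO2)=[CH:5][CH:4]=[CH:1]1`. C9-C8 forms and C9-C7 breaks in the same step, with the acetyl group moving from C7 to C8. C7-C5 rises to a double bond, as does C1-C4, and C8-C1 and C4-C5 each drop to a single bond. The varied group sits directly on C7, a carbon that gives up a bond.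

B: What would one expect from the structures alone?

A: The forecaster reasoned that C7 would take on p character as C9-C7 loosened. The forecaster pictured the 3-pyridyl ring overlapping with the developing diene, and it thought this should stabilise the transition state relative to the reactant. The forecaster argued that the pyridine nitrogen would help that ring accept electron density. The forecaster judged that the 1,3-dioxolan-2-yl group would have no pi system to offer. The forecaster concluded that the 3-pyridyl member should have the lower barrier, and it guessed a size for the gap.

B: Then the energies.

A: Here the level is ωB97M-V/def2-TZVP//B3LYP-D3(BJ)/def2-SVP in the gas phase, energies are told in electronic energy and a barrier is measured from the reactant at its lowest located minimum, save where something else is named. As for the order of the two members, the blind forecast that the 3-pyridyl member would have the lower barrier holds: the barrier in electronic energy above the reactant at its lowest located minimum at ωB97M-V/def2-TZVP//B3LYP-D3(BJ)/def2-SVP in the gas phase for the 1,3-dioxolan-2-yl member, 22.1 kcal/mol, is higher than that for the 3-pyridyl member, 18.9 kcal/mol. The blind forecast of 2.0 kcal/mol for the gap by which the 3-pyridyl member would lie below the other, both barriers taken in electronic energy above the reactant at its lowest located minimum at ωB97M-V/def2-TZVP//B3LYP-D3(BJ)/def2-SVP in the gas phase, came out 1.2 kcal/mol too small, which counts as a hit.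

B: And the difference between the members?

A: Set side by side, the barrier in electronic energy above the reactant at its lowest located minimum at ωB97M-V/def2-TZVP//B3LYP-D3(BJ)/def2-SVP in the gas phase of the 3-pyridyl member lies 3.2 kcal/mol below that of the 1,3-dioxolan-2-yl member.

B: Now the transition states. The group stands on C7, so what about C9-C7?

A: Bond orders are Wiberg bond orders in the IAO basis, at B3LYP-D3(BJ)/def2-SVP. On that footing, the two members are about the same in the mean share of their change in bond order that the two forming and breaking bonds have made and the share of its change in bond order that C9-C7 has made, all at the transition state.

B: And the new bond, C9-C8?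

A: At this bond, the share of its change in bond order that C9-C8 has made at the transition state of the 1,3-dioxolan-2-yl member, 45%, is larger than that at the transition state of the 3-pyridyl member, 38%.

B: How evenly do the two bonds change, and where on the path does the saddle point sit?

A: The synchronicity at the transition state of the 3-pyridyl member, 0.81, is smaller than that at the transition state of the 1,3-dioxolan-2-yl member, 0.90, and the transition state is central in both members.

B: Where does the step end?

A: At the end of the path, the reaction energy in electronic energy between the reactant and the product, each at its lowest located minimum at ωB97M-V/def2-TZVP//B3LYP-D3(BJ)/def2-SVP in the gas phase for the 1,3-dioxolan-2-yl member, -1.7 kcal/mol, is higher than that for the 3-pyridyl member, -7.8 kcal/mol.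

B: How far does the difference in barrier hang on the level?

A: In the calculation, the barrier in electronic energy above the reactant at its lowest located minimum at B3LYP-D3(BJ)/def2-SVP in the gas phase for the 3-pyridyl member, 15.5 kcal/mol, is lower than that for the 1,3-dioxolan-2-yl member, 19.8 kcal/mol.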